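The bonds to be made and broken carry their atom labels in the reaction as drawn: `Cc1cc(Cl)c[n:2]c1.Clc1ccc([C:3](=[O:7])[O:6][OH:4])cc1>>Cc1cc(Cl)c[n+:2]([O-:4])c1.Clc1ccc([C:3]([OH:7])=[O:6])cc1`. As drawn, from left to right, this step is an oxidation of a pyridine at nitrogen to its N-oxide by a peracid. Two bonds form, N2-O4 and H4-O7, and two break, O4-H4 and O4-O6. On the left stands a pyridine, a six-membered ring with one nitrogen atom and five carbon atoms. Its ring nitrogen is N2, neutral as drawn, and a chlorine and a methyl group sit on the two ring carbons meta to it. Beside it stands the peracid, a benzene ring with a chlorine para to the ring carbon that bears C3. In the peracid, O7 is the doubly bonded oxygen on C3, O6 is the singly bonded oxygen on C3, and O4 is the terminal oxygen of the peroxide link, carrying H4. On the right, the first product is the N-oxide of the pyridine: O4 is bonded to N2 alone, N2 bears a formal positive charge and O4 a formal negative charge. The other product is a para-chlorinated benzoic acid, in which O7 is the hydroxyl oxygen carrying the former H4 and O6 is the carbonyl oxygen. C3-O7 drops to a single bond, and O6-C3 rises to a double bond. Everything here is at B3LYP-D3(BJ)/def2-SVP in the gas phase, the geometries and harmonic frequencies too; in this class two molecules become two others; both reaction energies are differences between the separate, relaxed molecules of the two sides, product side less reactant side; 298.15 K, every species an ideal gas at 1 atm; the entropy term means minus the temperature times the entropy of the product side less that of the reactant side, so lost entropy shows as a plus. For this step the calculation gives a reaction energy of -25.6 kcal/mol in electronic energy and of -24.4 kcal/mol in free energy: its correction is +1.2 kcal/mol. By itself the entropy term is +0.7 kcal/mol: no molecule is gained or lost, so almost none of the free motion becomes vibration, or vibration free motion; zero-point energy and thermal enthalpy account for the other +0.5 kcal/mol of the correction. Over all 2,488 computed steps in which two molecules become two others, whatever their class, none larger than 24 non-hydrogen atoms, the corrections centre on a median of +1.9 kcal/mol, with four in five between -0.1 kcal/mol and +3.9 kcal/mol; without a class to go by, the rule by the count of molecules gives the estimate: the electronic reaction energy itself, with a margin of 3.9 kcal/mol. A step run backwards has the opposite correction, though, so that estimate holds only for steps like those counted. In this one class 58 steps are counted: median correction +1.0 kcal/mol, four fifths of them between +0.8 kcal/mol and +1.7 kcal/mol; the step told here stands inside that range. The class's rule gives a further step's reaction energy in free energy as its electronic reaction energy plus 1.0 kcal/mol, and its margin is 0.7 kcal/mol, that range's farthest reach from its median, which covers at least four in five of the counted steps; the margins told here describe the correction's spread, not the reaction energy's accuracy; this class's margin exceeds half of its median correction (0.7 kcal/mol against 1.0 kcal/mol): four in five counted steps are corrected the same way, by anything from +0.8 kcal/mol to +1.7 kcal/mol, so the class's rule gives the sign rather than the amount. Here the rule by the count of molecules leaves -25.6 kcal/mol as it stands, and the calculation gives -24.4 kcal/mol: a gap of 1.2 kcal/mol, inside that rule's margin of 3.9 kcal/mol. With the class known, -25.6 kcal/mol plus 1.0 kcal/mol comes to -24.6 kcal/mol, which leaves 0.2 kcal/mol to the computed -24.4 kcal/mol, inside the class's margin of 0.7 kcal/mol; the nearer estimate is the class's.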